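Take the reaction `C/[N:8]=[CH:4]/[CH:1]=[C:6](/c1ccc(F)cc1)[O:3][C:5](C)=O>>C[N:8](/[CH:4]=[CH:1]\[C:6](c1ccc(F)cc1)=[O:3])[C:5](C)=O` and read off what has to happen: N8-C5 forms and O3-C5 breaks. As drawn, from left to right, this step is a 1,5-shift of an acyl group from oxygen to nitrogen. What do you see at C5? It is the carbonyl carbon of the acetyl group, bonded to O3 on the left and to N8 on the right. What else changes in the drawing? N8-C4 drops to a single bond, C4-C1 rises to a double bond, C1-C6 drops to a single bond and C6-O3 rises to a double bond.

Where do the structures come from? The saddle point and the minima on both sides were optimised at B3LYP-D3(BJ)/def2-SVP in the gas phase, and every other level you meet here is a single point on those geometries. So what is open? How high is the barrier of this step at that level, what is its reaction energy, and how far do these numbers differ at the other levels?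

Before any energy, one convention: barriers are counted from the reactant at its lowest located minimum; unless something else is named they are given in electronic energy, in the gas phase, at B3LYP-D3(BJ)/def2-SVP. How high, then? The calculation gives a barrier in electronic energy above the reactant at its lowest located minimum at B3LYP-D3(BJ)/def2-SVP in the gas phase that comes to 7.0 kcal/mol. And the two ends of the step? For those you have a reaction energy in electronic energy between the separate, relaxed molecules of the two sides at B3LYP-D3(BJ)/def2-SVP in the gas phase that comes to -13.0 kcal/mol.

Now change the basis set alone, which takes you to B3LYP-D3(BJ)/6-31G(d). What do you get? You get a barrier in electronic energy above the reactant at its lowest located minimum at B3LYP-D3(BJ)/6-31G(d)//B3LYP-D3(BJ)/def2-SVP in the gas phase that comes to 8.7 kcal/mol. Beside it stands a reaction energy in electronic energy between the separate, relaxed molecules of the two sides at B3LYP-D3(BJ)/6-31G(d)//B3LYP-D3(BJ)/def2-SVP in the gas phase that comes to -10.8 kcal/mol. Set against the level of the geometry, in electronic energy in the gas phase, the change from B3LYP-D3(BJ)/def2-SVP to B3LYP-D3(BJ)/6-31G(d)//B3LYP-D3(BJ)/def2-SVP raises the barrier, counted from the reactant at its lowest located minimum, by 1.7 kcal/mol.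

Next, keep that basis set and change the functional, to M06-2X/6-31G(d). Here you find a barrier in electronic energy above the reactant at its lowest located minimum at M06-2X/6-31G(d)//B3LYP-D3(BJ)/def2-SVP in the gas phase that comes to 10.0 kcal/mol. For the two ends there is a reaction energy in electronic energy between the separate, relaxed molecules of the two sides at M06-2X/6-31G(d)//B3LYP-D3(BJ)/def2-SVP in the gas phase that comes to -10.1 kcal/mol. What is the shift? Here in electronic energy in the gas phase, the change from B3LYP-D3(BJ)/def2-SVP to M06-2X/6-31G(d)//B3LYP-D3(BJ)/def2-SVP raises the barrier, counted from the reactant at its lowest located minimum, by 3.0 kcal/mol.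

Two levels remain, which share a functional and differ in basis set. Take them one after the other. The first of them yields a barrier in electronic energy above the reactant at its lowest located minimum at ωB97X-D/6-311+G(d,p)//B3LYP-D3(BJ)/def2-SVP in the gas phase that comes to 9.5 kcal/mol. Its partner for the two ends is a reaction energy in electronic energy between the separate, relaxed molecules of the two sides at ωB97X-D/6-311+G(d,p)//B3LYP-D3(BJ)/def2-SVP in the gas phase that comes to -12.6 kcal/mol. As for the shift, in electronic energy in the gas phase, the change from B3LYP-D3(BJ)/def2-SVP to ωB97X-D/6-311+G(d,p)//B3LYP-D3(BJ)/def2-SVP raises the barrier, counted from the reactant at its lowest located minimum, by 2.5 kcal/mol. The second yields a barrier in electronic energy above the reactant at its lowest located minimum at ωB97X-D/def2-TZVP//B3LYP-D3(BJ)/def2-SVP in the gas phase that comes to 10.5 kcal/mol. With it goes a reaction energy in electronic energy between the separate, relaxed molecules of the two sides at ωB97X-D/def2-TZVP//B3LYP-D3(BJ)/def2-SVP in the gas phase that comes to -11.6 kcal/mol. And the shift for this last one? Here in electronic energy in the gas phase, the change from B3LYP-D3(BJ)/def2-SVP to ωB97X-D/def2-TZVP//B3LYP-D3(BJ)/def2-SVP raises the barrier, counted from the reactant at its lowest located minimum, by 3.5 kcal/mol.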